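How can one saddle point have several barriers, and which number is "the barrier"?

Let us take that slowly, one choice at a time. Begin with the ring of atoms in which the bonds change, and with the step as drawn: `COC(=O)[CH:7]=[N+:9]=[N-:8].C[C:6](C)=[S:4]>>COC(=O)[C@@H:7]1[N:9]=[N:8][C:6](C)(C)[S:4]1`. Walk round the ring of the product: C7, N9, N8, C6, S4 and back to C7, five atoms. C7 carries the ester group, and C6 carries two methyl groups. Two of the ring bonds are new: C7-S4 forms and N8-C6 forms. C7-N9 drops to a single bond, and S4-C6 drops to a single bond. The step drawn here, read from left to right, is a 1,3-dipolar cycloaddition of a diazo compound to a thiocarbonyl group.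

Now hold on to three questions. How high is the saddle point between these partners and the ring? From which point is that height counted? How far does the quoted number move when the energy is worked out another way?

Energies are given in electronic energy at ωB97M-V/def2-TZVP//B3LYP-D3(BJ)/def2-SVP in the gas phase, unless something else is named, and a barrier is counted from the separated molecules. The calculation gives the step a 10.6 kcal/mol barrier in electronic energy above the separated molecules at ωB97M-V/def2-TZVP//B3LYP-D3(BJ)/def2-SVP in the gas phase.

Take the starting point next. The two partners also form a complex, and that minimum at the reactant end of the path is a starting point of its own. The same saddle point then carries a 15.5 kcal/mol barrier in electronic energy above the complex of the two partners at ωB97M-V/def2-TZVP//B3LYP-D3(BJ)/def2-SVP in the gas phase.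

The gap between those two starting points can also be read at the level of the geometries. Counted from the complex of the two partners the barrier in electronic energy at B3LYP-D3(BJ)/def2-SVP in the gas phase is 7.5 kcal/mol higher than counted from the separated molecules. The depth of the complex is no sharp number here: in a double-zeta basis close partners borrow each other's basis functions, and that lowers both the complex and the transition state by a few kcal/mol against the separated molecules.

Now turn to the level of theory, back with the separated molecules as the starting point. With the saddle point and the minima on both sides kept as optimised at B3LYP-D3(BJ)/def2-SVP, the barrier in electronic energy above the separated molecules in the gas phase comes to 6.0 kcal/mol at B3LYP-D3(BJ)/def2-SVP, 5.7 kcal/mol at B3LYP-D3(BJ)/6-31G(d), 11.9 kcal/mol at ωB97X-D/6-311+G(d,p), 10.2 kcal/mol at ωB97X-D/def2-SVP and 10.6 kcal/mol at ωB97M-V/def2-TZVP. Measure each shift against the level of the geometries. Going from B3LYP-D3(BJ)/def2-SVP to B3LYP-D3(BJ)/6-31G(d)//B3LYP-D3(BJ)/def2-SVP, in electronic energy in the gas phase, moves the barrier, counted from the separated molecules, by 0.3 kcal/mol, which counts as about the same. Likewise, going from B3LYP-D3(BJ)/def2-SVP to ωB97X-D/def2-SVP//B3LYP-D3(BJ)/def2-SVP, in electronic energy in the gas phase, raises the barrier, counted from the separated molecules, by 4.2 kcal/mol. In the same way, going from B3LYP-D3(BJ)/def2-SVP to ωB97X-D/6-311+G(d,p)//B3LYP-D3(BJ)/def2-SVP, in electronic energy in the gas phase, raises the barrier, counted from the separated molecules, by 5.9 kcal/mol.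

And where does the step lead? The calculation also shows a -15.9 kcal/mol reaction energy in electronic energy between the minima at the two ends of the path at B3LYP-D3(BJ)/def2-SVP in the gas phase. The path ends with a -23.1 kcal/mol reaction energy in electronic energy between the minima at the two ends of the path at ωB97M-V/def2-TZVP//B3LYP-D3(BJ)/def2-SVP in the gas phase.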